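Question: in `CC(C)[C:6](C)=[C:2]=O.CO[C:4](C)=[C:3]=O>>CO[C@:4]1(C)[C:2](=O)[C@:6](C)(C(C)C)[C:3]1=O`, which of the bonds C6-C3, C2-C4, C6-C2 and C4-C3 are made, and which drop to single bonds?

The step drawn here, read from left to right, is a [2+2] cycloaddition of two ketenes to a cyclobutane-1,3-dione.

The new bonds are C6-C3 and C2-C4, while C6-C2 and C4-C3 each drop to a single bond. One ketene carries a methyl group and an isopropyl group on its terminal carbon C6, and its central carbon C2 is bonded to oxygen. The other ketene carries a methyl group and a methoxy group on its terminal carbon C4, and its central carbon C3 is bonded to oxygen. C6-C3 joins the terminal carbon of the isopropyl-bearing ketene to the central carbon of the methoxy-bearing ketene, and C2-C4 joins the central carbon of the former to the terminal carbon of the latter. The product is a four-membered ring with the atoms in the sequence C6, C3, C4, C2, in which the carbonyl carbons C2 and C3 are separated by C6 on one side and C4 on the other. The product is drawn with a defined configuration at C4 and at C6.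

The geometries are those optimised in the gas phase, and a solvent model enters by single-point energies on them; a barrier is counted from the separated molecules; the barriers told here are electronic energies, all at B3LYP-D3(BJ)/def2-SVP.

For this step a barrier of 5.7 kcal/mol in the gas phase stands beside one of 4.4 kcal/mol in a conductor-like polarizable continuum model of toluene, and the shift is -1.3 kcal/mol.

Among the steps counted for the class, 51 in all, the median of the shifts is -2.5 kcal/mol, and -3.5 kcal/mol to -1.7 kcal/mol is the span of eight in ten; this step is not one of the counted; it lies above that span.

Should a further step of the class come up, its barrier in the gas phase less 2.5 kcal/mol stands for the one in the conductor-like model of toluene; the margin on that is 1.0 kcal/mol, the farthest that the span runs from its median; no error of a continuum model is in that margin, only the spread of the shift.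

With this step's own numbers the rule reads 5.7 kcal/mol less 2.5 kcal/mol, or 3.2 kcal/mol; computed in the conductor-like model of toluene, the barrier is 4.4 kcal/mol; the gap, 1.2 kcal/mol, lies outside the margin; without the 2.5 kcal/mol of the rule the gap is 1.3 kcal/mol.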